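Notes to self, straight from the drawing, on what sits at the reacting atoms: `C[N-:6][N+:4]#[C:8]c1ccccc1F.c1csc([CH:1]=[O:9])c1>>C[N:6]1[N:4]=[C:8](c2ccccc2F)[O:9][C@H:1]1c1cccs1` has a methyl group on N6, a phenyl ring on C8 with fluorine on the ring carbon next to the point of attachment, and on C1 one hydrogen plus a thiophene ring, joined through the ring carbon next to sulfur.

As drawn, from left to right, this step is a 1,3-dipolar cycloaddition of a nitrile imine to a carbonyl group.

The left side holds two molecules. The nitrile imine is a chain of N6, N4 and C8: N6 carries a formal negative charge, N4 carries a formal positive charge, and N4 has a single bond to N6 and a triple bond to C8. The second molecule is an aldehyde of thiophene, with C1 doubly bonded to O9.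

The right side holds one neutral molecule built around a five-membered ring of N6, N4, C8, O9 and C1. C8-O9 forms and N6-C1 forms, joining each end of the chain to one atom of the carbonyl group. No bond is gone outright. O9-C1 drops to a single bond, and C8-N4, drawn triple on the left, is drawn double in the ring. Neither nitrogen has a formal charge on the right. N6 now has three single bonds, to the methyl group, N4 and C1. C8 has three neighbours: N4, O9 and the fluorinated phenyl ring. C1 is a stereocentre with four different partners, namely hydrogen, the thiophene ring, O9 and N6, and the product is drawn with one configuration there.

By reaction energy is meant the difference between the separate, relaxed molecules of the two sides; the geometries come from B3LYP-D3(BJ)/def2-SVP and stay the same at both levels; all energies are electronic energies in the gas phase.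

This step's reaction energy is -48.6 kcal/mol at B3LYP-D3(BJ)/def2-SVP and -56.2 kcal/mol at ωB97M-V/def2-TZVP: the reaction energy shifts by -7.6 kcal/mol.

Among the 80 steps counted for this class, the shift has a median of -6.0 kcal/mol, eight of ten from -7.6 kcal/mol to -5.0 kcal/mol; this step, not one of those counted, lies at the lower end of that span.

On a further step of the class, the estimate of the reaction energy at ωB97M-V/def2-TZVP is the value at B3LYP-D3(BJ)/def2-SVP less 6.0 kcal/mol, usually to within 1.6 kcal/mol (how far that span reaches from its median); it is the shift's spread that the margin measures: how near either level comes to the true value is another matter.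

This step by the rule: -48.6 kcal/mol less 6.0 kcal/mol comes to -54.6 kcal/mol, where ωB97M-V/def2-TZVP gives -56.2 kcal/mol; the difference, 1.6 kcal/mol, is inside the margin; taken over unchanged, the value at B3LYP-D3(BJ)/def2-SVP would lie 7.6 kcal/mol from the one at ωB97M-V/def2-TZVP.

How often such an estimate holds was counted on some computed cases of the class; for further cases it may hold less often.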